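What happens to the atoms in this phenyl imidate, and how should I read the barrier of the step?

The groups on the reacting atoms can be read straight off the drawing: `C/[N:2]=[C:1](\c1ccoc1)[O:7][c:4]1ccccc1>>C[N:2]([C:1](c1ccoc1)=[O:7])[c:4]1ccccc1`. As drawn, from left to right, this step is a Chapman rearrangement.

Let us take the left side slowly, and start at C1. It bears the furan ring, joined through a ring carbon that has no bond to the ring oxygen. The furan ring has five ring atoms. C1 also bears O7 by a single bond and N2 by a double bond. N2 carries a methyl group as its one other substituent. O7 links C1 to C4, and C4 is a ring carbon of a phenyl group. That phenyl group has six ring atoms and carries no substituent apart from O7. Neither structure has a formal charge. Both sides hold the same atoms, and no second molecule enters the reaction.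

Now take the phenyl group. In the reactant C4 is bonded to O7, and N2 has no bond to C4. Four bonds change between the labelled atoms. C4-N2 forms and C4-O7 breaks, which places the phenyl group on nitrogen. In the same step O7-C1 rises to a double bond and C1-N2 drops to a single bond. The furan ring, the methyl group and the remaining bonds of the phenyl ring stay as drawn.

What is new in the product is an amide group: O7 is now a carbonyl oxygen on C1, and N2 bears three carbons, namely C1, C4 and the methyl carbon.

In this class one molecule passes through the saddle point; level, geometries and harmonic frequencies: B3LYP-D3(BJ)/def2-SVP; an ideal gas, 298.15 K, 1 atm; barriers count from the reactant at its lowest located minimum. The Gibbs free energy of activation is the electronic barrier plus the changes in zero-point energy and thermal enthalpy, plus the entropy term, which is minus the temperature times the change in entropy. A correction of -1.0 kcal/mol leads from 40.2 kcal/mol in electronic energy to 39.2 kcal/mol in free energy. In the 127 reactions counted for this class the median correction is -1.0 kcal/mol, four in five from -1.7 kcal/mol to -0.5 kcal/mol; here it lies inside that range. For a further reaction of the class: its electronic barrier less 1.0 kcal/mol, margin 0.7 kcal/mol: enough in at least four of five counted reactions. 40.2 kcal/mol less 1.0 kcal/mol leaves 39.2 kcal/mol; computed: 39.2 kcal/mol; the gap, 0.0 kcal/mol, lies inside the margin.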